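A: The forecaster could see the structures, the bonds that change, the level and the medium, and it saw no number of the calculation. The step as it saw it is `CO[C:3]1=[CH:10][C@H:4]2[O:2][C:9](=O)[C@@H:8]1[C:6](OC)=[C:11]2C>>CO[c:3]1[cH:10][cH:4][c:11](C)[c:6](OC)[cH:8]1.O=[C:9]=[O:2]`.

B: What class of step is that?

A: As drawn, from left to right, this step is a retro-Diels-Alder loss of carbon dioxide from the bicyclic adduct of a 2-pyrone and an alkyne.

B: Read the structures for me. What is joined to what?

A: The reactant has a six-membered ring of carbon atoms. The ring runs through C3, C10, C4, C11, C6 and C8, with double bonds at C3-C10 and C6-C11. O2 and the carbonyl carbon C9 bridge it between C4 and C8. Methoxy groups stand on C3 and C6, and a methyl group stands on C11. C8-C9 and C4-O2 break, C9 and O2 leave as carbon dioxide, and the ring remains as a benzene ring.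

B: Which of the two bonds did the forecaster think would stretch further?

A: The forecaster reasoned that C4-O2 would stretch further. It expected positive character at C4 and negative charge on O2. It argued that the C3-C10 double bond would relay that positive character onto the oxygen of the methoxy group on C3. The forecaster judged the reverse polarity to be less well accommodated, since C9 would then carry positive charge on a carboxyl carbon. C8-C9 should stay closer to a normal single bond.

B: And the barrier, and the place of the transition state on the path?

A: The forecaster reasoned that the loss of carbon dioxide and the new benzene ring would supply a strong driving force. It expected the two methoxy groups to stabilize a polarized transition state. It guessed its barrier on those grounds. The forecaster concluded that the transition state would be central, with both bonds only partly stretched.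

B: Now the calculation. What about C8-C9?

A: The optimised structures have C8-C9 at 1.55 Å at the reactant end of the path and C8-C9 at 1.66 Å at the transition state. The forecast of 2.00 Å for C8-C9 is 0.34 Å longer than the calculated value.

B: And C4-O2?

A: That bond runs from C4-O2 at 1.48 Å at the reactant end of the path to C4-O2 at 1.92 Å at the transition state. The forecast of 2.30 Å for C4-O2 is 0.38 Å longer than the calculated value.

B: What separates the two ends of the path, and how high is the climb?

A: The level is ωB97M-V/def2-TZVP//B3LYP-D3(BJ)/def2-SVP in the gas phase and the energies are given in electronic energy, unless something else is named; a barrier is counted from the minimum at the reactant end of the path. Between the ends stands a reaction energy of -47.5 kcal/mol in electronic energy between the minima at the two ends of the path at ωB97M-V/def2-TZVP//B3LYP-D3(BJ)/def2-SVP in the gas phase. For the climb, the barrier in electronic energy above the minimum at the reactant end of the path in the gas phase, always with the saddle point and the minima on both sides as optimised at B3LYP-D3(BJ)/def2-SVP, comes to 9.6 kcal/mol at B3LYP-D3(BJ)/def2-SVP, 9.4 kcal/mol at B3LYP/6-31G(d), 15.4 kcal/mol at M06-2X/6-31G(d), 12.9 kcal/mol at PBE0-D3(BJ)/def2-SVP and 13.8 kcal/mol at ωB97M-V/def2-TZVP. The blind forecast of 27.0 kcal/mol for the barrier in electronic energy above the minimum at the reactant end of the path at ωB97M-V/def2-TZVP//B3LYP-D3(BJ)/def2-SVP in the gas phase lies 13.2 kcal/mol over the calculated value.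

B: How far have the breaking bonds come at the saddle point?

A: Charges are IAO charges and bond orders are Wiberg bond orders in the IAO basis, at B3LYP-D3(BJ)/def2-SVP. The bond order of C8-C9 at the transition state, 0.75, is larger than that of C4-O2, 0.46. Inside the ring the calculation places C3-C10 with a bond order of 1.61 at the transition state and C6-C11 with a bond order of 1.57.

B: And as a share of the whole change?

A: C8-C9 has made 17% of its change in bond order, and C4-O2 has made 47% of its change in bond order. C4-O2 is further along than C8-C9 at the transition state. On average the two breaking bonds stand at 32% of their change in bond order at the transition state.

B: What kind of path is it, and where on it does the saddle point stand?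

A: The path has a single stage. The blind forecast that the transition state would be central does not hold: the transition state is early.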